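The forecaster thought of the nitro group the moment the two structures appeared. Before following that thought, the step as drawn, so I have it in front of me later: `C1CC1[C:1]([CH:4]=[CH2:3])=[CH2:7].C[C:5]([N+](=O)[O-])=[CH2:8]>>C[C@@:5]1([N+](=O)[O-])[CH2:3][CH:4]=[C:1](C2CC2)[CH2:7][CH2:8]1`. The step drawn here, read from left to right, is a Diels-Alder reaction. Partner A is `[CH2:3]=[CH:4][C:1](=[CH2:7])C1CC1`, which bears C1, C3, C4 and C7, and partner B is `[CH2:8]=[C:5](C)[N+](=O)[O-]`, which bears C5 and C8.

Reading the drawing: C3-C5 forms and C7-C8 forms. C4-C1 rises to a double bond, C3-C4 drops to a single bond, C1-C7 drops to a single bond and C5-C8 drops to a single bond. Going round the product ring I pass C5, C3, C4, C1, C7 and C8, which makes a six-membered ring with the cyclopropyl ring on C1. C5 carries the nitro and the methyl groups, and C8 is a bare methylene end, as are C3 and C7. The path in these notes is the endo one, with nitro as the reference group.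

Back to that nitro group. The forecaster reasoned that it would pull strongly on its alkene. It thought the cyclopropyl group would feed the diene a little. It expected a narrow frontier-orbital gap from those two effects, and it expected a barrier lower than for an unactivated pair. The forecaster judged that the two groups on C5 would make bond formation there harder and would raise the barrier somewhat.

For the lengths, the forecaster reasoned that the nitro group would polarise the alkene and make C8 the carbon attacked first. It expected C7-C8, between the two unsubstituted ends, to be short and advanced. It expected C3-C5 to trail and to be long, and it thought the cyclopropyl group on C1 would reinforce that order. The forecaster concluded that the transition state should be early, from that polarisation and from the energy to be gained by turning two pi bonds into two sigma bonds.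

Now the calculation, height of the pass to begin with. Unless something else is named, an energy here is an electronic energy at ωB97M-V/def2-TZVP on geometries from B3LYP-D3(BJ)/def2-SVP in the gas phase and a barrier is counted from the separated molecules. A first figure is a barrier that comes to 6.5 kcal/mol above the separated molecules, in electronic energy at B3LYP-D3(BJ)/def2-SVP in the gas phase. The reference figure for these notes is a barrier that comes to 14.9 kcal/mol above the separated molecules, in electronic energy at ωB97M-V/def2-TZVP//B3LYP-D3(BJ)/def2-SVP in the gas phase. The blind forecast of 20.5 kcal/mol for the barrier in electronic energy above the separated molecules at ωB97M-V/def2-TZVP//B3LYP-D3(BJ)/def2-SVP in the gas phase turned out 5.6 kcal/mol too high.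

For the whole step the calculation has a reaction energy that comes to -50.9 kcal/mol between the separate, relaxed molecules of the two sides, in electronic energy at ωB97M-V/def2-TZVP//B3LYP-D3(BJ)/def2-SVP in the gas phase.

What goes into the climb? The electronic distortion energy of partner B at B3LYP-D3(BJ)/def2-SVP in the gas phase, 11.4 kcal/mol, is smaller than that of partner A, 16.1 kcal/mol. Against that stands an electronic interaction energy of -20.9 kcal/mol between the two distorted partners at the transition state at B3LYP-D3(BJ)/def2-SVP in the gas phase.

Which way do the frontier orbitals line up? Partner A brings the HOMO of partner A at -6.2 eV at B3LYP-D3(BJ)/def2-SVP, and partner B brings the LUMO of partner B at -2.5 eV at B3LYP-D3(BJ)/def2-SVP. The gap from the HOMO of partner B to the LUMO of partner A at B3LYP-D3(BJ)/def2-SVP, 7.3 eV, is larger than the gap from the HOMO of partner A to the LUMO of partner B at B3LYP-D3(BJ)/def2-SVP, 3.7 eV.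

Now the geometry of the saddle point, one new bond at a time. The optimised structure has C3-C5 at 2.57 Å at the transition state. The forecast of 2.72 Å for C3-C5 turned out 0.15 Å too long, which counts as a hit. The other new bond comes out as C7-C8 at 2.07 Å. The forecast of 2.10 Å for C7-C8 turned out 0.03 Å too long, which counts as a hit. From there the two go on to C3-C5 at 1.53 Å at the product end of the path and C7-C8 at 1.53 Å.

One convention before going on: the charges are IAO charges and the bond orders are of Wiberg's kind, in the IAO basis, at B3LYP-D3(BJ)/def2-SVP. How far have the bonds come? C3-C5 has made 19% of its change in bond order at the transition state, and C7-C8 has made 46% of its change in bond order. On average the two forming bonds stand at 32% of their change in bond order, and the calculation assigns a synchronicity of 0.59 at the transition state.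

On partner A the remaining bonds show a C4-C1 bond order of 1.26 at the transition state, a C3-C4 bond order of 1.66 and a C1-C7 bond order of 1.41. On partner B the alkene carbons share a C5-C8 bond order of 1.43.

Charge has moved between the two molecules as well: partner A has given up 0.19 e of charge at the transition state, and partner B has taken up 0.19 e of charge at the transition state.

As for the course of the step, the path runs in one stage, and along the path C7-C8 changes before C3-C5. The blind forecast that the transition state would be early holds: the saddle point is early.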